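I start with the ring in which the bonds change, and I read it off the reaction as drawn: `Cl/[CH:7]=[CH:6]\[CH:3]=[CH2:2].c1coc([CH:5]=[O:4])n1>>Cl[C@H:7]1[CH:6]=[CH:3][CH2:2][O:4][C@@H:5]1c1ncco1`. At the saddle point the reacting atoms form a ring of six atoms, and its shape is endo. The atoms are C7, C6, C3, C2, O4 and C5.

I go through the structures. C7 carries the chlorine. C2 is the methylene end of the chain. C5 is the aldehyde carbon, with the oxazole ring on it, and O4 is its oxygen. C7-C5 forms. C2-O4 forms. That makes two new bonds. C5-O4 drops to a single bond. C7-C6 drops to a single bond. C3-C2 drops to a single bond. C6-C3 rises to a double bond. The product has a six-membered ring with O4 in it, the chlorine on C7 and the oxazole ring on C5.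

As drawn, from left to right, this step is a hetero-Diels-Alder reaction of a diene with a heterodienophile.

Now the geometries. I hold them fixed. The saddle point and the minima on both sides were optimised at B3LYP-D3(BJ)/def2-SVP, and every other level is a single point on those geometries. I have four questions. What does each other level do to the barrier? Which way does each shift go, and by how much? How high is the barrier at each level? What is the reaction energy at each level?

Unless the sentence names something else, read every energy as electronic energy at B3LYP-D3(BJ)/def2-SVP in the gas phase and every barrier as measured from the separated molecules.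

I take the shifts before the barriers. The dispersion term comes first, at the geometry's own level. At B3LYP-D3(BJ)/def2-SVP, in electronic energy, the D3(BJ) dispersion term lowers the barrier, counted from the separated molecules, by 9.5 kcal/mol.

Then I leave that level for a pair that shares one functional and differs in basis set. Going from B3LYP-D3(BJ)/def2-SVP to M06-2X/6-311+G(d,p)//B3LYP-D3(BJ)/def2-SVP, in electronic energy in the gas phase, raises the barrier, counted from the separated molecules, by 3.5 kcal/mol. The other member of the pair is next. Going from B3LYP-D3(BJ)/def2-SVP to M06-2X/6-31G(d)//B3LYP-D3(BJ)/def2-SVP, in electronic energy in the gas phase, raises the barrier, counted from the separated molecules, by 2.1 kcal/mol. Now a different functional, on the same geometries. Going from B3LYP-D3(BJ)/def2-SVP to PBE0-D3(BJ)/def2-TZVP//B3LYP-D3(BJ)/def2-SVP, in electronic energy in the gas phase, raises the barrier, counted from the separated molecules, by 1.5 kcal/mol. One level remains. Going from B3LYP-D3(BJ)/def2-SVP to ωB97X-D/def2-TZVP//B3LYP-D3(BJ)/def2-SVP, in electronic energy in the gas phase, raises the barrier, counted from the separated molecules, by 8.2 kcal/mol.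

I have the shifts. Now the barriers, in the same order of levels, with the geometry's own level at the head. On the geometries optimised at B3LYP-D3(BJ)/def2-SVP, the saddle point's and those of the minima on both sides, the barrier in electronic energy above the separated molecules in the gas phase comes to 22.8 kcal/mol at B3LYP-D3(BJ)/def2-SVP, 32.3 kcal/mol at B3LYP/def2-SVP, 26.3 kcal/mol at M06-2X/6-311+G(d,p), 24.9 kcal/mol at M06-2X/6-31G(d), 24.3 kcal/mol at PBE0-D3(BJ)/def2-TZVP and 31.0 kcal/mol at ωB97X-D/def2-TZVP.

My last question concerns the two ends of the step, and I keep the same order. The calculation puts the step at a -24.6 kcal/mol reaction energy at B3LYP-D3(BJ)/def2-SVP in the gas phase, in electronic energy, between the separate, relaxed molecules of the two sides. Next stands a -17.8 kcal/mol reaction energy at B3LYP/def2-SVP//B3LYP-D3(BJ)/def2-SVP in the gas phase, in electronic energy, between the separate, relaxed molecules of the two sides. For the pair I write down a -29.1 kcal/mol reaction energy at M06-2X/6-311+G(d,p)//B3LYP-D3(BJ)/def2-SVP in the gas phase, in electronic energy, between the separate, relaxed molecules of the two sides, and beside it a -32.1 kcal/mol reaction energy at M06-2X/6-31G(d)//B3LYP-D3(BJ)/def2-SVP in the gas phase, in electronic energy, between the separate, relaxed molecules of the two sides. The remaining two are a -28.2 kcal/mol reaction energy at PBE0-D3(BJ)/def2-TZVP//B3LYP-D3(BJ)/def2-SVP in the gas phase, in electronic energy, between the separate, relaxed molecules of the two sides and a -24.8 kcal/mol reaction energy at ωB97X-D/def2-TZVP//B3LYP-D3(BJ)/def2-SVP in the gas phase, in electronic energy, between the separate, relaxed molecules of the two sides.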